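`C[C:1](=[CH2:5])[C:6](N)=[C:2](N)N`

Let us start with the ring of four reacting atoms at the saddle point: C1, C5, C2 and C6. We draw the open chain, `C[C:1](=[CH2:5])[C:6](N)=[C:2](N)N`, on the left of the board and walk along it. C5 is the methylene end, doubly bonded to C1, and C1 also carries the methyl group. C1 is joined by a single bond to C6, which bears one amino group. C6 is doubly bonded to C2, and C2 holds two amino groups. On the right we draw `C[C:1]1=[C:6](N)[C:2](N)(N)[CH2:5]1`, a four-membered carbocycle.

What has to happen between the two drawings? The two chain ends meet, and C2-C5 forms. That is the only new bond, and no bond breaks outright. The other three shift in order. C1-C5 drops to a single bond. C6-C2 drops to a single bond as well. In the middle, C6-C1 rises to a double bond. In the product, C2 has four single bonds, two of them to its amino groups, and the methyl group and the lone amino group sit on the two carbons of the new double bond.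

Now we need an energy, and with it a convention, which we write in the corner of the board and leave there: barriers are counted from the minimum at the reactant end of the path; unless something else is named they are given in electronic energy, in the gas phase, at B3LYP-D3(BJ)/def2-SVP. The saddle point and the two minima next to it were optimised at B3LYP-D3(BJ)/def2-SVP, and every other level we write down is a single point on those structures.

How high is the climb from the open chain to the saddle point? And does the closed ring lie above or below the chain? For the geometry's own level we write down a barrier in electronic energy above the minimum at the reactant end of the path at B3LYP-D3(BJ)/def2-SVP in the gas phase that comes to 37.1 kcal/mol. For the second question, the two ends of the path are separated by a reaction energy of 7.8 kcal/mol in electronic energy between the minima at the two ends of the path at B3LYP-D3(BJ)/def2-SVP in the gas phase.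

What does the number do if we take the dispersion term away and keep everything else? In the next column of the board we enter a barrier in electronic energy above the minimum at the reactant end of the path at B3LYP/def2-SVP//B3LYP-D3(BJ)/def2-SVP in the gas phase that comes to 37.1 kcal/mol. Put as a difference, at B3LYP-D3(BJ)/def2-SVP, in electronic energy, the D3(BJ) dispersion term moves the barrier, counted from the minimum at the reactant end of the path, by 0.0 kcal/mol, which counts as about the same. The ends of the path then show a reaction energy of 7.1 kcal/mol in electronic energy between the minima at the two ends of the path at B3LYP/def2-SVP//B3LYP-D3(BJ)/def2-SVP in the gas phase.

We move one column to the right. How much does the barrier move? Here the single points yield a barrier in electronic energy above the minimum at the reactant end of the path at M06-2X/def2-TZVP//B3LYP-D3(BJ)/def2-SVP in the gas phase that comes to 40.0 kcal/mol. Against our starting level, in electronic energy in the gas phase, the change from B3LYP-D3(BJ)/def2-SVP to M06-2X/def2-TZVP//B3LYP-D3(BJ)/def2-SVP raises the barrier, counted from the minimum at the reactant end of the path, by 2.9 kcal/mol. For the ring closure as a whole we note a reaction energy of 5.9 kcal/mol in electronic energy between the minima at the two ends of the path at M06-2X/def2-TZVP//B3LYP-D3(BJ)/def2-SVP in the gas phase.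

One column remains. We begin this time with the two minima, which give a reaction energy of 3.9 kcal/mol in electronic energy between the minima at the two ends of the path at ωB97M-V/def2-TZVP//B3LYP-D3(BJ)/def2-SVP in the gas phase. For the saddle point we get a barrier in electronic energy above the minimum at the reactant end of the path at ωB97M-V/def2-TZVP//B3LYP-D3(BJ)/def2-SVP in the gas phase that comes to 38.5 kcal/mol. As for the difference, in electronic energy in the gas phase, the change from B3LYP-D3(BJ)/def2-SVP to ωB97M-V/def2-TZVP//B3LYP-D3(BJ)/def2-SVP raises the barrier, counted from the minimum at the reactant end of the path, by 1.4 kcal/mol.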